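`CCC[C:8]#[N+:9][S-:5].CO[CH:3]=[CH2:1]>>CCC[C:8]1=[N:9][S:5][CH2:1][C@H:3]1OC`

`CCC[C:8]#[N+:9][S-:5].CS[CH:3]=[CH2:1]>>CCC[C:8]1=[N:9][S:5][CH2:1][C@@H:3]1SC`

One class holds both reactions shown: taken from left to right as drawn, either one is a 1,3-dipolar cycloaddition of a nitrile sulfide to an alkene.

Note to self, what stays the same: the methoxy member and the methylthio member both start from the same nitrile sulfide, a propyl chain on C8 and then the linear run C8-N9-S5. Each pairs it with an alkene whose bare methylene end is C1 and whose other carbon, C3, carries one hydrogen and the varied group. So the left-hand side is two separate molecules in each reaction. The right-hand side is one molecule with a five-membered ring. Going round that ring: C8, N9, S5, C1, C3, then back to C8.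

Bonds, for both reactions at once: C8-C3 and S5-C1 are new. C3-C1 drops to a single bond. C8-N9 is drawn triple on the left and double on the right. No bonded pair of atoms comes apart. The formal charges drawn on N9 and S5 are gone on the right.

The one changed group: a methoxy group in the methoxy member, a methylthio group in the methylthio member, whose sulfur is a separate atom from S5. On the left it sits on C3, directly on an atom whose bonds change. On the right it is still on C3, now a ring carbon bonded to C8 and C1.

At neither level is a structure relaxed again: reactants and products stand as optimised at B3LYP-D3(BJ)/def2-SVP; neither the kind of energy nor the medium changes: each number is an electronic reaction energy in the gas phase; reaction energies are ranked with their signs, the more negative being the lower, and not ranked at 1.0 kcal/mol or less apart; both reaction energies are defined alike: the difference between the separate, relaxed molecules of the two sides, with the left-hand side subtracted.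

Taken at M06-2X/def2-TZVP, the reaction energy is -39.8 kcal/mol in the methoxy member's case and -42.8 kcal/mol in the methylthio member's; the methylthio member's reaction energy is the lower of the two, by 3.0 kcal/mol.

At ωB97M-V/def2-TZVP the reaction energy of the methoxy member is -45.4 kcal/mol and that of the methylthio member -48.8 kcal/mol; the methylthio member's reaction energy is the lower of the two, by 3.4 kcal/mol.

On paper, the methylthio member's reaction forwards and the methoxy member's backwards add up to an exchange, whose energy is the methylthio member's reaction energy less the methoxy member's.

The step from M06-2X/def2-TZVP to ωB97M-V/def2-TZVP changes the reaction energy of the methoxy member by -5.6 kcal/mol and that of the methylthio member by -6.0 kcal/mol; the difference between the two changes by 0.4 kcal/mol, from -3.0 kcal/mol to -3.4 kcal/mol.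

From 621 reactions of this class 1,131 pairs were formed and counted: one reaction energy shifts by 6.0 kcal/mol and a pair's difference by 0.4 kcal/mol (median sizes); in eight pairs out of ten the difference changes by 0.8 kcal/mol at most; 890 pairs can be ranked at M06-2X/def2-TZVP, and at ωB97M-V/def2-TZVP the ranking is unchanged in 823, reversed in none and lost, as too close, in 67; this pair is part of that count.

Given a further pair from this class, no correction is applied: the difference at M06-2X/def2-TZVP is taken over at ωB97M-V/def2-TZVP, and eight times out of ten that misses by 0.8 kcal/mol or less; of the 890 ranked pairs the ranking survives in 823; for a single reaction energy the median shift is 6.0 kcal/mol, two times the difference's 0.4 kcal/mol or more; whether either level is right in itself, these counts do not say.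

Carried over unchanged, this pair's difference would be off by 0.4 kcal/mol, within the 0.8 kcal/mol allowed; at M06-2X/def2-TZVP as at ωB97M-V/def2-TZVP, the lower reaction energy belongs to the methylthio member.

How often such an estimate holds was counted on some computed cases of the class; for further cases it may hold less often.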